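`COC(=O)[C:9]1=[C:5](C(F)(F)F)[CH2:2][S:1](=O)(=O)[CH2:3]1>>COC(=O)[C:9]([C:5](C(F)(F)F)=[CH2:2])=[CH2:3].O=[S:1]=O`

`COC(=O)O[C:9]1=[C:5](C(F)(F)F)[CH2:2][S:1](=O)(=O)[CH2:3]1>>COC(=O)O[C:9]([C:5](C(F)(F)F)=[CH2:2])=[CH2:3].O=[S:1]=O`

Read from left to right, both reactions drawn here are of one class: each is a cheletropic loss of sulfur dioxide from a 3-sulfolene to a diene.

Same in the methoxycarbonyl member and the methoxycarbonyloxy member: a five-membered ring of S1, C2, C5, C9 and C3. S1 carries two oxygens and sits between the methylene carbons C2 and C3, C5 and C9 are joined by the ring double bond, and C5 bears a trifluoromethyl group. The bond changes are shared as well. C2-S1 breaks and C3-S1 breaks, and no bond forms between atoms that were apart. C2-C5 rises to a double bond, C9-C3 rises to a double bond, and C5-C9 drops to a single bond.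

The one thing changed is the group on C9. In the methoxycarbonyl member, C9 is bonded straight to a carbonyl carbon that carries a methoxy group. In the methoxycarbonyloxy member, an oxygen stands between C9 and that carbonyl carbon. Either way, the group sits on a reacting atom: C9 breaks no bond to a neighbour and takes on no new neighbour, but it is an atom of both C5-C9 and C9-C3. It is also next to C3, which gives up its bond to S1.

Products: S1 leaves with its two oxygens as sulfur dioxide, and the four carbons remain as an open-chain diene with methylene ends at C2 and C3, still carrying the group on C9.

Both members' barriers are counted from the reactant at its lowest located minimum; at 1.0 kcal/mol or less a gap counts as too close to call; one set of geometries, from B3LYP-D3(BJ)/def2-SVP, serves both kinds of energy, and the harmonic frequencies come from there too; the level B3LYP-D3(BJ)/def2-SVP and the gas phase apply to every barrier here; for the free energies every molecule counts as an ideal gas at 1 atm and 298.15 K.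

In electronic energy one finds a barrier of 19.7 kcal/mol for the methoxycarbonyl member and of 21.4 kcal/mol for the methoxycarbonyloxy member: the methoxycarbonyl member has the lower barrier, by 1.7 kcal/mol.

In free energy, the methoxycarbonyl member has a barrier of 17.5 kcal/mol and the methoxycarbonyloxy member one of 19.6 kcal/mol; the gap is 2.1 kcal/mol, and the lower barrier is the methoxycarbonyl member's.

From electronic energy to free energy the methoxycarbonyl member's barrier moves by -2.2 kcal/mol and the methoxycarbonyloxy member's by -1.8 kcal/mol; with its sign, as the methoxycarbonyloxy member's barrier less the methoxycarbonyl member's, the gap reads +1.7 kcal/mol and then +2.1 kcal/mol: a move of 0.4 kcal/mol.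

Among 397 counted pairs that 293 reactions of the class form, the median size of a barrier's move is 2.5 kcal/mol, that of a gap's move 0.4 kcal/mol; 1.2 kcal/mol or less is the move of eight gaps in ten; counted over the 225 pairs whose gap is called in electronic energy: the same order in free energy in 179, the other order in none, too close to call in 46; this pair is one of those counted.

With a further pair of the class in view, carry the gap over from electronic energy to free energy unchanged and allow 1.2 kcal/mol, which covers eight cases of ten; the barriers themselves move at least twice as far: 2.5 kcal/mol in the median against 0.4 kcal/mol; none of these numbers says how accurate the harmonic treatment is.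

The gap of this pair moves by 0.4 kcal/mol, which lies within the 1.2 kcal/mol that covers eight cases of ten; the methoxycarbonyl member has the lower barrier in electronic energy and in free energy alike: the order holds.

How often such an estimate holds was counted on some computed cases of the class; for further cases it may hold less often.

The electronic barriers are better taken from ωB97M-V/def2-TZVP, which on the same geometries gives 33.2 kcal/mol for the methoxycarbonyl member and 36.3 kcal/mol for the methoxycarbonyloxy member.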